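The bonds to be made and broken can be read straight off the drawing: `[CH:4]#[N+:1][CH2-:6].CCOC(=O)/[CH:8]=[CH:3]/C>>CCOC(=O)[C@H:8]1[CH:4]=[N:1][CH2:6][C@@H:3]1C`. Two new bonds form, C4-C8 and C6-C3. The C8-C3 double bond drops to a single bond, and the C4-N1 triple bond drops to a double bond. On the left, `[CH:4]#[N+:1][CH2-:6]` brings C4 and C6 as its two carbon ends, with N1 between them. Its partner `C/[CH:3]=[CH:8]/C(=O)OCC` brings C8, which carries the ester group, and C3, which carries the methyl group. Joining these ends gives a ring of five atoms in `CCOC(=O)[C@H:8]1[CH:4]=[N:1][CH2:6][C@@H:3]1C`: C8, C4, N1, C6 and C3. As drawn, from left to right, this step is a 1,3-dipolar cycloaddition of a nitrile ylide to an alkene.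

A synthetic chemist reading this wants two things. How high is the barrier for this step, and how much does that number depend on the level chosen? The saddle point and the minima on both sides were optimised at B3LYP-D3(BJ)/def2-SVP, and every other level here is a single point on those geometries. At the saddle point, the ester carbonyl group is s-cis to the reacting C8-C3 double bond. Unless something else is named, an energy here is an electronic energy at B3LYP-D3(BJ)/def2-SVP in the gas phase, and a barrier is counted from the separated molecules.

What does each change of level do to the barrier? On the dispersion term itself, at B3LYP-D3(BJ)/def2-SVP, in electronic energy, the D3(BJ) dispersion term lowers the barrier, counted from the separated molecules, by 7.2 kcal/mol. With a change of basis set, set against B3LYP-D3(BJ)/def2-SVP, B3LYP-D3(BJ)/def2-TZVP//B3LYP-D3(BJ)/def2-SVP raises the barrier, counted from the separated molecules, by 1.7 kcal/mol, both in electronic energy in the gas phase. With another functional and another basis set at once, set against B3LYP-D3(BJ)/def2-SVP, M06-2X/6-311+G(d,p)//B3LYP-D3(BJ)/def2-SVP raises the barrier, counted from the separated molecules, by 1.3 kcal/mol, both in electronic energy in the gas phase.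

Now the barriers themselves, in the same order. The step starts out with a barrier of 2.1 kcal/mol in electronic energy above the separated molecules at B3LYP-D3(BJ)/def2-SVP in the gas phase. Taking the dispersion term away leaves a barrier of 9.3 kcal/mol in electronic energy above the separated molecules at B3LYP/def2-SVP//B3LYP-D3(BJ)/def2-SVP in the gas phase. With the change of basis set, the step has a barrier of 3.8 kcal/mol in electronic energy above the separated molecules at B3LYP-D3(BJ)/def2-TZVP//B3LYP-D3(BJ)/def2-SVP in the gas phase. With the other functional and basis set, it has a barrier of 3.4 kcal/mol in electronic energy above the separated molecules at M06-2X/6-311+G(d,p)//B3LYP-D3(BJ)/def2-SVP in the gas phase.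

And what of the energy between the two molecules on the left and the ring on the right? The calculation starts with a -66.8 kcal/mol reaction energy in electronic energy between the separate, relaxed molecules of the two sides at B3LYP-D3(BJ)/def2-SVP in the gas phase. Taking the dispersion term away leaves a -60.1 kcal/mol reaction energy in electronic energy between the separate, relaxed molecules of the two sides at B3LYP/def2-SVP//B3LYP-D3(BJ)/def2-SVP in the gas phase. The change of basis set brings a -61.9 kcal/mol reaction energy in electronic energy between the separate, relaxed molecules of the two sides at B3LYP-D3(BJ)/def2-TZVP//B3LYP-D3(BJ)/def2-SVP in the gas phase. The other functional and basis set bring a -72.2 kcal/mol reaction energy in electronic energy between the separate, relaxed molecules of the two sides at M06-2X/6-311+G(d,p)//B3LYP-D3(BJ)/def2-SVP in the gas phase.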